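Which bonds have to be made and which broken, atom by atom, can be read from the labels in `C[C:6](/[CH:4]=[C:1](/c1cccc(F)c1)[CH:7]=[CH2:8])=[C:3]=O>>C[C:6]1=[CH:4][C:1](c2cccc(F)c2)=[CH:7][CH2:8][C:3]1=O`. The step drawn here, read from left to right, is a six-electron ring closure of a dienylketene to a cyclohexa-2,4-dienone. The left side holds a single open-chain molecule, a ketene whose carbon chain runs from C3 through C6, C4, C1 and C7 to C8. The right side holds a single ring ketone, in which those same carbons form the ring and C3 is the carbonyl carbon. The one new sigma bond is C3-C8, and it closes the ring. No sigma bond is lost. Three carbon-carbon double bonds of the chain are given up: C3-C6 drops to a single bond, C4-C1 drops to a single bond, and C7-C8 drops to a single bond. Two new double bonds take their place: C6-C4 rises to a double bond, and C1-C7 rises to a double bond. At one end of the new bond, C8 is a bare methylene end with two hydrogens, and it becomes the ring's methylene group. At the other end, C3 carries no hydrogen; its oxygen is the ketene oxygen on the left and the ketone oxygen on the right. The methyl group stands on C6 and the meta-fluorophenyl group on C1. As drawn, C6 and C7 lie on the same side of the C4-C1 double bond, with the aryl group across from C6. Throughout this class one molecule becomes another; both reaction energies are taken between the minima at the two ends of the path, the reactant side's energy being taken off the product side's; a single level serves throughout, B3LYP-D3(BJ)/def2-SVP in the gas phase, for geometries and harmonic frequencies too; free energies are for ideal gases at 298.15 K, each species at 1 atm. This step has an electronic reaction energy of -33.1 kcal/mol; in free energy it stands at -30.2 kcal/mol: a correction of +2.9 kcal/mol. Zero-point energy and thermal enthalpy give +0.8 kcal/mol of the correction, the entropy term +2.1 kcal/mol. Leaving the class aside and counting all 550 computed steps in which one molecule becomes another, none larger than 23 non-hydrogen atoms, the corrections have their median at +0.7 kcal/mol; -1.8 kcal/mol to +3.6 kcal/mol holds four in five; where no class is known, add 0.7 kcal/mol to the electronic reaction energy and keep a margin of 2.9 kcal/mol. Counting this class alone, 67 steps give a median correction of +2.8 kcal/mol, four in five between +2.4 kcal/mol and +3.3 kcal/mol; this step's own correction lies inside that range. For a further step of the class: add 2.8 kcal/mol to its electronic reaction energy to obtain the one in free energy; margin 0.5 kcal/mol, as far as that range reaches from the median; such a margin covers the correction alone and says nothing of how accurate either reaction energy is. Here the rule by the count of molecules yields -32.4 kcal/mol and the calculation -30.2 kcal/mol: a gap of 2.2 kcal/mol, inside that rule's margin of 2.9 kcal/mol. The class's rule, worked likewise: -33.1 kcal/mol plus 2.8 kcal/mol gives -30.3 kcal/mol, 0.1 kcal/mol from the computed -30.2 kcal/mol, inside the class's margin of 0.5 kcal/mol; of the two the class's rule lands nearer.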